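What could the forecaster see, and what not? It saw the drawn reactant `C=[C:6]1NO[CH:2]([NH:4]C)[CH2:7]1`, the drawn product `C=[C:6](NO[CH:2]=[CH2:7])[NH:4]C`, the list of bonds that change, and the method to be used. It saw no energy, no distance and no bond order from the calculation.

The drawings alone already say a good deal. The reactant is a five-membered ring that holds an oxygen and a nitrogen side by side. C2 carries the ring oxygen and the methylamino nitrogen N4. C7 is the methylene group between C2 and C6, and C6 carries the exocyclic methylene group and the ring nitrogen. In the product the ring is open. N4-C6 forms, C6-C7 breaks, N4-C2 breaks, and C2-C7 rises to a double bond, which leaves a vinyl group on oxygen. The reacting atoms N4, C2, C7 and C6 form a ring of four atoms at the saddle point.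

How did the forecaster go on from there? The forecaster pictured the amino nitrogen migrating across the three carbon atoms with no pi system along the way to assist it. It reasoned that N4 would have to bridge C2 and C6 while the ring carbon-carbon bond stretches, and that this should be costly. The forecaster thought that the oxygen lone pair would steady positive character at C2 as the carbon-nitrogen bond lengthens, so that N4-C2 should be the more willing bond to loosen. It reasoned that the exocyclic methylene group could spread developing negative charge as C6-C7 stretches. Even with this help, the forecaster judged that breaking two bonds while a single new bond forms would cost a good deal, and its guessed barrier was set on that reasoning. For the geometry it expected C6-C7 to be clearly stretched but not gone, and N4-C2 to be moderately elongated. The forecaster concluded that the transition state would be central between the two ends.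

What has to be known first is the geometry, beginning with the carbon-carbon bond. The optimised structures show a C6-C7 distance of 1.52 Å at the reactant end of the path and a C6-C7 distance of 2.09 Å at the transition state. On this distance, the forecast of 2.10 Å for C6-C7 is 0.01 Å longer than the calculated value and counts as a hit.

And the bond from nitrogen to C2, how long is it at the same point? The calculation finds an N4-C2 distance of 1.43 Å at the reactant end of the path and an N4-C2 distance of 1.54 Å at the transition state. The forecast of 1.90 Å for N4-C2 is 0.36 Å longer than the calculated value. The new bond completes the four-atom ring, with an N4-C6 distance of 1.57 Å and an N4-C6 distance of 1.38 Å at the product end of the path.

Distances do not say how far a bond has changed, and a second measure is needed. For what comes next, by bond order is meant the Wiberg bond order in the IAO basis, by charge the IAO charge, at B3LYP-D3(BJ)/def2-SVP. Bond by bond, N4-C6 has made 68% of its change in bond order at the transition state, and C6-C7 has made 55% of its change in bond order. For the third bond, N4-C2 has made 20% of its change in bond order. Between the two breaking bonds, the bond order of N4-C2 at the transition state, 0.84, is larger than that of C6-C7, 0.46. As to the sequence, along the path C6-C7 changes before N4-C2, and along the path N4-C2 lags behind N4-C6. Is there an intermediate on the way? In the calculation the path runs in one stage, with a synchronicity of 0.71 at the transition state.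

Where does the charge go meanwhile? On the methylene carbon the computed values are a charge of -0.27 e on C7 at the reactant end of the path and a charge of -0.52 e on C7 at the transition state. The migrating nitrogen has a charge of -0.39 e on N4 at the reactant end of the path and a charge of -0.12 e on N4 at the transition state.

Where on the way from reactant to product does the saddle point then stand? Over the whole set, the three forming and breaking bonds have made 48% of their change in bond order on average. The blind forecast that the transition state would be central holds: the saddle point is central.

The remaining question is the height of the climb, and it needs a convention before any value: the level is M06-2X/def2-TZVP//B3LYP-D3(BJ)/def2-SVP in the gas phase and the energies are given in electronic energy, unless something else is named; a barrier is counted from the minimum at the reactant end of the path. The two ends of the path are separated by a 17.7 kcal/mol reaction energy in electronic energy between the minima at the two ends of the path at M06-2X/def2-TZVP//B3LYP-D3(BJ)/def2-SVP in the gas phase. The saddle point itself comes with a barrier of 86.6 kcal/mol in electronic energy above the minimum at the reactant end of the path at M06-2X/def2-TZVP//B3LYP-D3(BJ)/def2-SVP in the gas phase. Set against that value, the blind forecast of 45.0 kcal/mol for the barrier in electronic energy above the minimum at the reactant end of the path at M06-2X/def2-TZVP//B3LYP-D3(BJ)/def2-SVP in the gas phase lies 41.6 kcal/mol under the calculated value.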